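Which bonds change in `C[Se@@:1](=[O:6])[C@:9](C)(CCc1ccco1)[CH3:5]>>C[Se:1][OH:6].C[C:9](CCc1ccco1)=[CH2:5]`, and what are the molecules on its two sides?

One bond forms and two break: H5-O6 forms, while H5-C5 and C9-Se1 break. The step drawn here, read from left to right, is a selenoxide syn elimination.

The left side holds one molecule, `C[Se@@](=O)C(C)(C)CCc1ccco1`. Its selenium atom, Se1, bears a methyl group, the doubly bonded oxygen O6 and the carbon C9, and the drawing marks Se1 as a stereocentre. C9 has no hydrogen of its own: it carries two methyl groups and a two-carbon chain that ends at a furan ring. C5 is the carbon of one of those methyl groups, and H5 is one of its three hydrogens. Read along the drawn bonds, O6, Se1, C9 and C5 make a chain, with H5 on C5, the end opposite O6.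

The right side holds two molecules, both drawn with no formal charge. In `C[Se:1][OH:6]`, O6 bears the former H5 as a hydroxyl group, and the selenium-oxygen bond, drawn double on the left, is drawn single; the stereo mark at Se1 is gone from the drawing. The other molecule is the alkene `[CH2:5]=[C:9](C)CCc1ccco1`, in which C5-C9 rises to a double bond. C5 is a terminal methylene carbon there, with two hydrogens.

A reaction energy here is the product side's energy less the reactant side's, taken between the separate, relaxed molecules of the two sides; energies, geometries and harmonic frequencies alike come from B3LYP-D3(BJ)/def2-SVP, gas phase; throughout this class one molecule becomes two. The electronic reaction energy of this step, 4.3 kcal/mol, becomes 2.2 kcal/mol with zero-point energy: the correction amounts to -2.1 kcal/mol. Zero-point energy is what vibrations hold even at absolute zero; where one molecule splits, some of its vibrations turn into translation and rotation of the two parts, which takes from the product side's zero-point energy. Over 8,144 computed steps of every class in which one molecule becomes two (up to 24 non-hydrogen atoms), the corrections centre on a median of -3.8 kcal/mol, with four in five between -5.0 kcal/mol and -2.4 kcal/mol; a step of an unknown class can go by this: take 3.8 kcal/mol off its electronic reaction energy, give or take 1.4 kcal/mol. In this one class 106 steps are counted: median correction -2.3 kcal/mol, four fifths of them between -2.7 kcal/mol and -1.9 kcal/mol; the step told here stands inside that range. The class's rule gives a further step's reaction energy with zero-point energy as its electronic reaction energy less 2.3 kcal/mol, give or take 0.4 kcal/mol, that range's farthest reach from its median; neither margin says how accurate a reaction energy is at this level: each measures the spread of the correction. For this step the count of molecules alone leads to 0.5 kcal/mol, the calculation to 2.2 kcal/mol: a gap of 1.7 kcal/mol, outside the count's margin of 1.4 kcal/mol. With the class known, 4.3 kcal/mol less 2.3 kcal/mol comes to 2.0 kcal/mol, which leaves 0.2 kcal/mol to the computed 2.2 kcal/mol, inside the class's margin of 0.4 kcal/mol; of the two the class's rule lands nearer.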